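`CN(C)[C@@H]1[C@@H](C=O)[C@H:2]2[CH:9]=[CH:8][C@@H:6]1[N:1]=[N:4]2`

Two ring carbons, C2 and C6, carry the reacting bonds: each is bonded to one nitrogen of the N1-N4 bridge, and the two are also linked through the double bond C9-C8. On the saturated side of the six-membered carbocycle, the carbon next to C2 bears the formyl group and the carbon next to C6 bears the dimethylamino group. Neither group stands on a reacting atom. The reaction as drawn is `CN(C)[C@@H]1[C@@H](C=O)[C@H:2]2[CH:9]=[CH:8][C@@H:6]1[N:1]=[N:4]2>>CN(C)[C@@H]1[C@@H](C=O)[CH:2]=[CH:9][CH:8]=[CH:6]1.[N:1]#[N:4]`. The step drawn here, read from left to right, is a retro-Diels-Alder loss of dinitrogen from the bridged adduct of an azine and an alkene or allene. C6-N1 and N4-C2 break, and the two nitrogens leave as dinitrogen. In the ring that stays behind, C9-C8 drops to a single bond, while C2-C9 and C6-C8 each rise to a double bond, which leaves two conjugated double bonds.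

From the structures one would expect the two carbon-nitrogen bonds to stretch together through a single transition structure. The forecaster judged that the two substituents would perturb the bridgeheads only slightly. The forecaster reasoned that the pull toward dinitrogen and the tension of the bicycle should be partly felt already at the transition state. The forecaster mistakenly argued that the pi bond gained by dinitrogen should be worth far more than the two carbon-nitrogen single bonds lost; by the usual bond energies, that pi bond is worth somewhat less than the two together. It reasoned that a net carbon-carbon pi bond and released ring tension should add to this supposed gain. Conjugation in the diene should add a little more.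

The height of the climb needs a defined energy scale. What follows is electronic energy at ωB97M-V/def2-TZVP on geometries from B3LYP-D3(BJ)/def2-SVP in the gas phase, with each barrier counted from the reactant at its lowest located minimum, wherever nothing else is named. The calculation gives a barrier of 10.0 kcal/mol at ωB97M-V/def2-TZVP//B3LYP-D3(BJ)/def2-SVP in the gas phase, in electronic energy, above the reactant at its lowest located minimum. The blind forecast of 27.0 kcal/mol for the barrier in electronic energy above the reactant at its lowest located minimum at ωB97M-V/def2-TZVP//B3LYP-D3(BJ)/def2-SVP in the gas phase proved 17.0 kcal/mol too high.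

The same saddle point and minima can then be taken through other levels of theory. With the saddle point and the minima on both sides kept as optimised at B3LYP-D3(BJ)/def2-SVP, the barrier in electronic energy above the reactant at its lowest located minimum in the gas phase comes to 7.9 kcal/mol at B3LYP-D3(BJ)/def2-SVP, 6.9 kcal/mol at B3LYP/6-31G(d), 6.2 kcal/mol at B3LYP-D3(BJ)/def2-TZVP, 9.0 kcal/mol at M06-2X/6-311+G(d,p) and 10.0 kcal/mol at ωB97M-V/def2-TZVP. The next question is how each of three of these values stands against the level that supplied the geometries. Going from B3LYP-D3(BJ)/def2-SVP to B3LYP/6-31G(d)//B3LYP-D3(BJ)/def2-SVP, in electronic energy in the gas phase, moves the barrier, counted from the reactant at its lowest located minimum, by 1.0 kcal/mol: the two values count as about the same. For the wider basis set, going from B3LYP-D3(BJ)/def2-SVP to B3LYP-D3(BJ)/def2-TZVP//B3LYP-D3(BJ)/def2-SVP, in electronic energy in the gas phase, lowers the barrier, counted from the reactant at its lowest located minimum, by 1.7 kcal/mol. With the other functional, going from B3LYP-D3(BJ)/def2-SVP to M06-2X/6-311+G(d,p)//B3LYP-D3(BJ)/def2-SVP, in electronic energy in the gas phase, raises the barrier, counted from the reactant at its lowest located minimum, by 1.1 kcal/mol.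

What remains is where the step leads. The step has a reaction energy of -37.9 kcal/mol at ωB97M-V/def2-TZVP//B3LYP-D3(BJ)/def2-SVP in the gas phase, in electronic energy, between the minima at the two ends of the path. It also has a reaction energy of -36.8 kcal/mol at B3LYP-D3(BJ)/def2-SVP in the gas phase, in electronic energy, between the minima at the two ends of the path. The calculation adds a reaction energy of -38.7 kcal/mol at ωB97M-V/def2-TZVP//B3LYP-D3(BJ)/def2-SVP in the gas phase, in electronic energy, between the separate, relaxed molecules of the two sides. The blind forecast of -50.0 kcal/mol for the reaction energy in electronic energy between the separate, relaxed molecules of the two sides at ωB97M-V/def2-TZVP//B3LYP-D3(BJ)/def2-SVP in the gas phase proved 11.3 kcal/mol too low.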